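What could the forecaster see? It saw two structures, the two bonds that change, the level and the medium. It saw no number from the calculation. I start from the same place, so I read the drawing first.

The reactant is `[C-:8]#[N+:6][c:7]1ccc(N(C)C)cc1`. A six-membered benzene ring carries a dimethylamino group, and para to that group stands an isocyano group. Ring carbon C7 is bonded to N6, and N6 is triple-bonded to C8. N6 bears the formal plus charge and C8 the formal minus charge. The product is `CN(C)c1cc[c:7]([C:8]#[N:6])cc1`. There C7 is bonded to C8, and C8 is triple-bonded to N6. The ring and the dimethylamino group look the same on both sides. The C7-C8 bond forms. The C7-N6 bond breaks. The step drawn here, read from left to right, is a rearrangement of an isocyanide to a nitrile.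

Now I follow the forecaster, one thought at a time. The forecaster pictured C7 moving across from N6 to C8 and bridging the two ends. It reasoned that C7 would keep partial bonds to both ends throughout. It expected the barrier to stay under that of a dissociative path. The forecaster expected a cost all the same, since C8 would have to give up its lone-pair character and C7 would have to travel a short arc. The forecaster reasoned that the dimethylamino group would push electron density into the ring and onto C7. It argued that this push would ease a transition state with some cationic character on C7. That should bring the barrier down somewhat.

Next comes the geometry. The forecaster expected the forming C7-C8 bond to be long at the transition state. It expected the breaking C7-N6 bond to be stretched and still unbroken. It expected the two distances to be comparable in a bridged geometry.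

Then comes the position of the saddle point. The forecaster reasoned that the product should be much more stable than the reactant. From that the forecaster concluded that the transition state would be early.

That is the whole forecast. Now I go to the calculation, and I take the energy first. Unless something else is named, an energy here is an electronic energy at ωB97M-V/def2-TZVP on geometries from B3LYP-D3(BJ)/def2-SVP in the gas phase, and a barrier is counted from the reactant at its lowest located minimum. For this step the calculation arrives at a barrier in electronic energy above the reactant at its lowest located minimum at ωB97M-V/def2-TZVP//B3LYP-D3(BJ)/def2-SVP in the gas phase that comes to 36.6 kcal/mol. The blind forecast of 37.0 kcal/mol for the barrier in electronic energy above the reactant at its lowest located minimum at ωB97M-V/def2-TZVP//B3LYP-D3(BJ)/def2-SVP in the gas phase came out 0.4 kcal/mol too high, which counts as a hit. I write that down and move on. Across the whole step comes a reaction energy of -21.2 kcal/mol in electronic energy between the separate, relaxed molecules of the two sides at ωB97M-V/def2-TZVP//B3LYP-D3(BJ)/def2-SVP in the gas phase. The path runs in one stage.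

Now the geometry, one bond at a time. I begin with C7-N6. The reactant end holds a C7-N6 distance of 1.38 Å at the reactant end of the path. The saddle point holds a C7-N6 distance of 1.83 Å at the transition state. The forecast of 1.75 Å for C7-N6 came out 0.08 Å too short, which counts as a hit.

Then C7-C8. The path ends with a C7-C8 distance of 1.43 Å at the product end of the path. The saddle point has a C7-C8 distance of 1.61 Å at the transition state. The forecast of 1.95 Å for C7-C8 came out 0.34 Å too long.

One question remains: what does the transition state look like? Charges are IAO charges and bond orders are Wiberg bond orders in the IAO basis, at B3LYP-D3(BJ)/def2-SVP. The saddle point carries C7-N6 with a bond order of 0.41 at the transition state and C7-C8 with a bond order of 0.74. C7-C8 stands at 67% of its change in bond order, and C7-N6 stands at 64% of its change in bond order. The two forming and breaking bonds have made 65% of their change in bond order on average. The blind forecast that the transition state would be early does not hold: the saddle point is late.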